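Let's start with what you can read straight off the drawing: `CC[C:8]#[N+:7][N-:3]C.CC[N:1]=[C:9]=[S:4]>>CC[c:8]1[n:7][n:3](C)/[c:9](=[N:1]\CC)[s:4]1`. Take the left-hand molecule, `CC[C:8]#[N+:7][N-:3]C`. An ethyl group sits on C8, a methyl group sits on N3, and N7 stands between them with no group of its own. As drawn, C8 is tied to N7 by a triple bond, N7 carries the formal positive charge, and N3 carries the formal negative one. Now the right-hand molecule, `CC[N:1]=[C:9]=[S:4]`. Here an ethyl group sits on N1, C9 is the middle atom of the chain, with a double bond to N1 and another to S4, and S4 bears nothing else.

As drawn, from left to right, this step is a 1,3-dipolar cycloaddition of a nitrile imine to an isothiocyanate.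

What has to happen, then? Two bonds form, C8-S4 and N3-C9. The carbon with the ethyl group ends up joined to sulfur, and the nitrogen with the methyl group ends up joined to the central carbon of the other molecule. Now look at the right-hand side of the drawing, `CC/[N:1]=[c:9]1/[s:4][c:8](CC)[n:7][n:3]1C`, which holds a five-membered ring. Walk round that ring and you meet C8, N7, N3, C9 and S4. S4-C9 drops to a single bond, and C8-N7 drops to a double bond. N1 stands outside the ring, double-bonded to C9, and keeps its ethyl group.

What does the drawing leave open? It leaves open the place of the transition state on the path, how far the new bonds have come there, and the height of the barrier. A word on the numbers: energies are given in electronic energy at B3LYP-D3(BJ)/def2-SVP in the gas phase, unless something else is named, and a barrier is counted from the complex of the two partners. Also, charges are IAO charges and bond orders are Wiberg bond orders in the IAO basis.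

So, where does the transition state lie? The transition state lies at 34% of the stretch of the path in which the bonds change. Look at C8-S4 and N3-C9 at that place: the point at 34% of the stretch of the path in which the bonds change has an electronic energy at B3LYP-D3(BJ)/def2-SVP in the gas phase of 14.3 kcal/mol above the complex of the two partners, with 2.44 Å for C8-S4 (bond order 0.29), 2.31 Å for N3-C9 (0.25).

How high is the climb? The calculation puts it at a 14.3 kcal/mol barrier at B3LYP-D3(BJ)/def2-SVP in the gas phase, in electronic energy, above the complex of the two partners. Beside it stands a 15.3 kcal/mol barrier at ωB97M-V/def2-TZVP//B3LYP-D3(BJ)/def2-SVP in the gas phase, in electronic energy, above the complex of the two partners.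

And how far along is this transition state, judged by bond order? The two forming bonds have made 25% of their change in bond order at the transition state, on average: by that measure (under 40% early, over 60% late) it is early; where it lies on the way, in per cent of the stretch, is another measure. The path runs in one stage.

Then turn to C8-S4 and N3-C9 again: the point at 98% of the stretch of the path in which the bonds change has an electronic energy at B3LYP-D3(BJ)/def2-SVP in the gas phase of 33.5 kcal/mol below the complex of the two partners, with 1.85 Å for C8-S4 (bond order 1.02), 1.47 Å for N3-C9 (1.03).

The point at 98% of that stretch is not the path's end: its energy stands 8.1 kcal/mol above the minimum at the product end of the path. For the whole step the calculation gives a reaction energy of -41.6 kcal/mol at B3LYP-D3(BJ)/def2-SVP in the gas phase, in electronic energy, between the minima at the two ends of the path.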